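`CC(C)/[CH:2]=[S+:8]/[O-:9].c1coc([C:5]#[CH:4])c1`

Which carbon of the alkyne ends up on C2, and which on O9?

Start with what the drawings show. In `CC(C)/[CH:2]=[S+:8]/[O-:9]` the carbon C2 carries an isopropyl group and one hydrogen and is doubly bonded to S8, and S8 carries O9, with a formal plus on sulfur and a formal minus on oxygen. In `c1coc([C:5]#[CH:4])c1` the triple bond joins C5, which carries the furan ring, to C4, which carries a hydrogen. Each molecule brings two reacting ends, and they can meet in two ways.

On the substituted carbon at carbon path, `CC(C)/[CH:2]=[S+:8]/[O-:9].c1coc([C:5]#[CH:4])c1>>CC(C)[C@@H:2]1[S:8][O:9][CH:4]=[C:5]1c1ccco1`, C2-C5 forms and O9-C4 forms. On the substituted carbon at oxygen path, `CC(C)/[CH:2]=[S+:8]/[O-:9].c1coc([C:5]#[CH:4])c1>>CC(C)[C@H:2]1[S:8][O:9][C:5](c2ccco2)=[CH:4]1`, C2-C4 forms and O9-C5 forms. In both, two bonds form, C2-S8 drops to a single bond, C4-C5 drops to a double bond, and a five-membered ring of C2, S8, O9 and the two alkyne carbons closes.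

Which fork should be taken from the structures alone? The forecaster reasoned that C2 would hold the larger share of the dipole's accepting orbital. The forecaster thought that the donating orbital of the alkyne would have its larger lobe on C4, since C5 would share its density with the ring. It reasoned that the strongest bonding interaction should pair C2 with C4 and leave O9 to take C5. The forecaster argued that bringing C5 toward C2 would place the furan ring and the isopropyl group on adjacent ring atoms. It judged that sending C5 toward the bare oxygen would avoid that. The forecaster expected that the substituted carbon at oxygen path would have the lower barrier.

Unless something else is named, an energy here is an electronic energy at ωB97M-V/def2-TZVP on geometries from B3LYP-D3(BJ)/def2-SVP in the gas phase, and a barrier is counted from the separated molecules. For the two barriers, the blind forecast that the substituted carbon at oxygen path would have the lower barrier does not hold: the barrier in electronic energy above the separated molecules at ωB97M-V/def2-TZVP//B3LYP-D3(BJ)/def2-SVP in the gas phase on the substituted carbon at oxygen path, 20.9 kcal/mol, and that on the substituted carbon at carbon path, 21.6 kcal/mol, are about the same.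

Each path passes through a transition state in which the reacting atoms form a ring of five atoms. The transition state is early in both paths. For the bonds and atoms discussed next, the bond orders are of Wiberg's kind, in the IAO basis and the charges are IAO charges, at B3LYP-D3(BJ)/def2-SVP.

On the substituted carbon at carbon path, C2-C5 has covered 28% of the way to its product bond order at the transition state of the substituted carbon at carbon path, and O9-C4 has covered 33% of the way to its product bond order. Turning to the substituted carbon at oxygen path, C2-C4 has covered 42% of the way to its product bond order at the transition state of the substituted carbon at oxygen path, and O9-C5 has covered 13% of the way to its product bond order. Of the two new bonds on that path, C2-C4 is further along than O9-C5 at the transition state of the substituted carbon at oxygen path.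

Setting the two barriers side by side once more, the barrier in electronic energy above the separated molecules at ωB97M-V/def2-TZVP//B3LYP-D3(BJ)/def2-SVP in the gas phase of the substituted carbon at carbon path and that of the substituted carbon at oxygen path lie 0.7 kcal/mol apart, which counts as about the same. The substituted carbon at oxygen path and the substituted carbon at carbon path lie too close to name a winner.

Now the charges at those two transition states. At the carbon end of the first molecule, the charge on C2 at the transition state of the substituted carbon at oxygen path, -0.28 e, and that at the transition state of the substituted carbon at carbon path, -0.26 e, are about the same. At its oxygen end, the charge on O9 at the transition state of the substituted carbon at carbon path, -0.67 e, is more positive than that at the transition state of the substituted carbon at oxygen path, -0.76 e. For the alkyne carbons on the substituted carbon at oxygen path, the calculation has C4 with a charge of -0.20 e at the transition state of the substituted carbon at oxygen path and C5 with a charge of 0.00 e. On the substituted carbon at carbon path, the same two atoms show C5 with a charge of -0.13 e at the transition state of the substituted carbon at carbon path and C4 with a charge of -0.10 e.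

For the two ring products, the reaction energy in electronic energy between the separate, relaxed molecules of the two sides at ωB97M-V/def2-TZVP//B3LYP-D3(BJ)/def2-SVP in the gas phase on the substituted carbon at oxygen path, -55.5 kcal/mol, and that on the substituted carbon at carbon path, -55.4 kcal/mol, are about the same. Repeated at the level of the geometries, the barrier in electronic energy above the separated molecules at B3LYP-D3(BJ)/def2-SVP in the gas phase on the substituted carbon at oxygen path, 9.4 kcal/mol, and that on the substituted carbon at carbon path, 10.1 kcal/mol, are about the same.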